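A: Start with the groups on the reacting atoms in `CC(=O)c1ccc([C@@H:3]2[CH2:9][C:7](=O)[O:5]2)cc1>>CC(=O)c1ccc([CH:3]=[O:5])cc1.O=[C:7]=[CH2:9]`. C3 carries one hydrogen and an aryl ring, and that aryl ring has an acetyl group para to C3.

B: And the neighbours of C3 in the other ring?

A: O5 on one side and C9 on the other. C9 is a methylene group that links C3 to C7. C7 is a carbonyl carbon, bonded to its exocyclic oxygen and to O5.

B: So the ring runs C3, C9, C7, O5 and closes back on C3, four atoms in all.

A: Yes, a four-membered lactone. C3 is its one stereocentre as drawn.

B: What stands on the right side of the arrow?

A: Two molecules: the aldehyde `CC(=O)c1ccc(C=O)cc1` and ketene, `C=C=O`. The four-membered ring is gone, and the stereocentre with it.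

B: Which bonds have to go for that?

A: C9-C3 breaks and O5-C7 breaks. These two bonds share no atom, and each of the four ring atoms loses one ring neighbour.

B: And the two ring bonds that remain?

A: C3-O5 rises to a double bond, which is the carbonyl group of the aldehyde. C9-C7 rises to a double bond, which belongs to the ketene.

B: Does any hydrogen move?

A: No. C3 keeps its hydrogen and C9 keeps both of its own. C3 ends as the aldehyde carbon, still on the aryl ring, and the acetyl group comes through unchanged. C9 ends as the methylene end of the ketene, and the exocyclic oxygen on C7 ends as the ketene oxygen.

B: How high is the barrier to this step?

A: No structure was relaxed in a solvent: each number there rests on single points at the gas-phase geometries and is set against the gas phase; energies are electronic, at B3LYP-D3(BJ)/def2-SVP, the barrier counted from the minimum at the reactant end of the path; 0.5 kcal/mol or less counts as about the same. For the ring to come apart, the calculation finds a barrier of 49.3 kcal/mol in the gas phase.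

B: In acetonitrile the conductor-like model raises the barrier by 1.3 kcal/mol and SMD raises it by 2.0 kcal/mol.

A: In toluene the conductor-like model raises the barrier by 0.8 kcal/mol and SMD raises it by 1.5 kcal/mol.

B: Between the two solvents in the conductor-like model the barrier differs by 0.5 kcal/mol, which counts as about the same.

A: By charge is meant the IAO charge. The labelled atoms are C3, O5, C7 and C9, the ring atoms of the lactone as drawn, and at them C9-C3 and O5-C7 break and C9-C7 and C3-O5 rise to double bonds. At the transition state the labelled atoms bear 0.18 e more charge, signs aside, than at the reactant end of the path. Take 100 steps computed alike whose labelled atoms bear over 0.10 e more charge, signs aside, at the transition state: acetonitrile in the conductor-like model lowers the barrier in 62 of them, leaves it about the same in 21 and raises it in 17; this step is among the 17 with the higher barrier; in SMD acetonitrile raises this step's barrier.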